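Which groups sit on the reacting atoms? The step as drawn is `N#C[C@@H:1]([O:4][CH:6]=[CH2:3])[CH:8]=[CH2:9]>>N#C/[CH:1]=[CH:8]\[CH2:9][CH2:3][CH:6]=[O:4]`. C1 bears the cyano group and is bonded to O4 and to C8. O4 is bonded to C6, which carries the methylene end C3. C8 carries the methylene end C9.

As drawn, from left to right, this step is a Claisen-type [3,3]-sigmatropic rearrangement of an allyl vinyl or allyl aryl ether, sulfide or amine.

What has to change? C3-C9 forms and O4-C1 breaks. C6-O4 rises to a double bond, and C1-C8 rises to a double bond. C3-C6 drops to a single bond, and C8-C9 drops to a single bond. At the saddle point the reacting atoms form a ring of six atoms, a boat.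

What could be expected from this alone? The forecaster reasoned that C1 should take on some radical or anionic character as its bond to oxygen breaks. It expected the cyano group to delocalize that character and ease the climb somewhat. The forecaster judged that the boat should carry an eclipsing penalty on top. For the driving force, the forecaster argued that a new carbonyl should pay for a lost carbon-carbon double bond. It expected the cyano group's conjugation with the new alkene to add to that. The forecaster thought the cis alkene should cost a little.

A barrier means nothing until its terms are fixed. One convention comes first: what follows is electronic energy at M06-2X/def2-TZVP on geometries from B3LYP-D3(BJ)/def2-SVP in the gas phase, with each barrier counted from the reactant at its lowest located minimum, wherever nothing else is named. With that settled, the step faces a barrier that comes to 35.7 kcal/mol in electronic energy above the reactant at its lowest located minimum at M06-2X/def2-TZVP//B3LYP-D3(BJ)/def2-SVP in the gas phase. On the height of the climb, the blind forecast of 32.0 kcal/mol for the barrier in electronic energy above the reactant at its lowest located minimum at M06-2X/def2-TZVP//B3LYP-D3(BJ)/def2-SVP in the gas phase turned out 3.7 kcal/mol too low.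

Is that the only honest figure for the same saddle point? Vibrations enter next, and the calculation has a barrier that comes to 34.4 kcal/mol in electronic energy with zero-point energy above the reactant at its lowest located minimum at M06-2X/def2-TZVP//B3LYP-D3(BJ)/def2-SVP in the gas phase. The enthalpy of activation is the heat content of the saddle point minus that of the reactant, with vibrational energy and the pressure-volume term included. Here the step shows a barrier that comes to 34.1 kcal/mol in enthalpy above the reactant at its lowest located minimum at M06-2X/def2-TZVP//B3LYP-D3(BJ)/def2-SVP in the gas phase. The free energy brings a barrier that comes to 35.2 kcal/mol in free energy (harmonic, 1 atm) above the reactant at its lowest located minimum at M06-2X/def2-TZVP//B3LYP-D3(BJ)/def2-SVP in the gas phase. How much hangs on the low modes? Their treatment gives a barrier that comes to 35.0 kcal/mol in free energy (low modes after Grimme, 1 atm) above the reactant at its lowest located minimum at M06-2X/def2-TZVP//B3LYP-D3(BJ)/def2-SVP in the gas phase. And the standard state? The step then has a barrier that comes to 35.2 kcal/mol in free energy (harmonic, 1 M) above the reactant at its lowest located minimum at M06-2X/def2-TZVP//B3LYP-D3(BJ)/def2-SVP in the gas phase, alongside a barrier that comes to 35.0 kcal/mol in free energy (low modes after Grimme, 1 M) above the reactant at its lowest located minimum at M06-2X/def2-TZVP//B3LYP-D3(BJ)/def2-SVP in the gas phase.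

What hangs on the method itself? On the geometries optimised at B3LYP-D3(BJ)/def2-SVP, the saddle point's and those of the minima on both sides, the barrier in electronic energy above the reactant at its lowest located minimum in the gas phase comes to 26.3 kcal/mol at B3LYP-D3(BJ)/def2-SVP, 25.4 kcal/mol at B3LYP-D3(BJ)/def2-TZVP, 34.3 kcal/mol at ωB97X-D/def2-SVP and 35.7 kcal/mol at M06-2X/def2-TZVP. Taking the geometry's own level as the reference, the larger basis comes next: set against B3LYP-D3(BJ)/def2-SVP, B3LYP-D3(BJ)/def2-TZVP//B3LYP-D3(BJ)/def2-SVP moves the barrier, counted from the reactant at its lowest located minimum, by 0.9 kcal/mol: the two values count as about the same; both barriers are in electronic energy in the gas phase. The other functional needs its own check: set against B3LYP-D3(BJ)/def2-SVP, ωB97X-D/def2-SVP//B3LYP-D3(BJ)/def2-SVP raises the barrier, counted from the reactant at its lowest located minimum, by 8.0 kcal/mol; both barriers are in electronic energy in the gas phase.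

Does a surrounding medium matter? For the nonpolar case, going from the gas phase to a conductor-like polarizable continuum model of toluene at B3LYP-D3(BJ)/def2-SVP, in electronic energy, moves the barrier, counted from the reactant at its lowest located minimum, by 0.8 kcal/mol: the two values count as about the same. For the polar one, going from the gas phase to a conductor-like polarizable continuum model of acetonitrile at B3LYP-D3(BJ)/def2-SVP, in electronic energy, lowers the barrier, counted from the reactant at its lowest located minimum, by 1.5 kcal/mol.

Where does the step lead? The two ends show a reaction energy that comes to -23.3 kcal/mol in electronic energy between the reactant and the product, each at its lowest located minimum at M06-2X/def2-TZVP//B3LYP-D3(BJ)/def2-SVP in the gas phase. The blind forecast of -21.0 kcal/mol for the reaction energy in electronic energy between the reactant and the product, each at its lowest located minimum at M06-2X/def2-TZVP//B3LYP-D3(BJ)/def2-SVP in the gas phase turned out 2.3 kcal/mol too high. The path itself has a reaction energy that comes to -21.8 kcal/mol in electronic energy between the minima at the two ends of the path at M06-2X/def2-TZVP//B3LYP-D3(BJ)/def2-SVP in the gas phase. The geometry's own level has a reaction energy that comes to -24.9 kcal/mol in electronic energy between the minima at the two ends of the path at B3LYP-D3(BJ)/def2-SVP in the gas phase.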